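In the reaction `C=[CH:5][C:4](=O)/[N:1]=[CH:7]\[NH2:6]>>C=[CH:5][C@@H:7]([N:1]=[C:4]=O)[NH2:6]`, a vinyl group sits on the carbonyl carbon C4, and beside C4 stands N1, a nitrogen of the amidine unit. N1 is doubly bound to C7, and C7 carries one hydrogen and the amino nitrogen N6. The reactant is an open-chain acryloyl formamidine, and this step turns that one molecule into one product molecule of the same composition. The steps of its class are taken from two public data sets and computed anew: those in which the same pattern of bonds between the same elements forms, breaks and changes in order.

One bond forms, C7-C5, and one breaks, C4-C5. The vinyl group is carried from the carbonyl carbon C4 to the amidine carbon C7. C5 bears one hydrogen on both sides of the reaction and stays doubly bound to its methylene carbon, which carries no label; what it exchanges is its carbon neighbour. C4-N1 rises to a double bond, and C7-N1 drops to a single bond. The hydrogen on C7 and the two hydrogens on N6 stand on the same atoms on both sides as drawn, and neither structure carries a formal charge. At the saddle point, four of the five labelled atoms form a ring: C4, N1, C7 and C5. A bond that is drawn alike on both sides, and changes only in its computed order, lies outside that ring. The product is an isocyanate: C4 now has two neighbours, N1 and the oxygen, with a double bond to each. C7 has become a saturated carbon that bears four different groups, among them the new vinyl substituent, and it is drawn as a stereocentre of one configuration.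

Gas phase, electronic energies, barriers from the minimum at the reactant end of the path; the geometries come from B3LYP-D3(BJ)/def2-SVP. Between M06-2X/def2-TZVP and ωB97M-V/def2-TZVP this step's barrier moves by -0.4 kcal/mol: from 69.8 kcal/mol to 69.4 kcal/mol. Over 135 steps of the class, computed alike, that change has a median of +0.7 kcal/mol; its middle eight tenths run from -1.7 kcal/mol to +2.5 kcal/mol: this step lies inside that span. In eight of ten or more of these steps the class's median, added to the barrier at M06-2X/def2-TZVP, gave the barrier at ωB97M-V/def2-TZVP to within 2.4 kcal/mol: on a next step of the class computed alike allow for that much. This step's own sum, 70.5 kcal/mol, misses its barrier at ωB97M-V/def2-TZVP by 1.1 kcal/mol: within the allowance; with nothing added the two barriers lie 0.4 kcal/mol apart; this step is itself among the 135 steps counted.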